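`Cl[C:9]1=[C:10](Br)[O:8][C:7](=[O:3])[C:1]1=[O:2]`

Chlorine sits on C9 and bromine on C10 in the reaction as drawn: `Cl[C:9]1=[C:10](Br)[O:8][C:7](=[O:3])[C:1]1=[O:2]>>[O+:3]#[C-:7].Cl[C:9]([C:10](Br)=[O:8])=[C:1]=[O:2]`. As drawn, from left to right, this step is a loss of carbon monoxide from a furan-2,3-dione to an alpha-oxoketene.

The reactant `[O:3]=[C:7]1[O:8][C:10](Br)=[C:9](Cl)[C:1]1=[O:2]` is a single ring of five atoms, running C1, C7, O8, C10, C9 and back to C1. There is no hydrogen anywhere in the molecule. C9 and C10 are joined by the ring's one carbon-carbon double bond, and each of the two carries a halogen as its only substituent. C1 is a ketone carbon: it bears O2 and has C9 on one side and C7 on the other. C7 is the carbonyl carbon of the ring's ester group, with O3 double-bonded to it and single bonds to O8 and C1. C1 and C7 are directly bonded, two carbonyl carbons next to each other. O8 is the ring oxygen, and it links C7 to C10, with one side on the carbonyl carbon and the other on the bromine-bearing carbon of the double bond.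

Two bonds break, O8-C7 and C7-C1, and both belong to C7. The ring is gone once they have broken, and no new bond joins atoms that were apart. C7 and O3 end up as `[C-:7]#[O+:3]`, carbon monoxide: C7-O3 rises to a triple bond, with a formal negative charge on C7 and a formal positive charge on O3. What remains is the open chain `[O:2]=[C:1]=[C:9](Cl)[C:10](=[O:8])Br`. C1-C9 rises to a double bond, and C1 now bears two double bonds, one to O2 and one to C9, as the ketene carbon. C9-C10 drops to a single bond, with chlorine still on C9. O8-C10 rises to a double bond, which makes C10 the carbonyl carbon of an acid bromide.

B3LYP-D3(BJ)/def2-SVP for energies, geometries and harmonic frequencies alike, an ideal gas at 298.15 K and 1 atm; in this class one molecule passes through the saddle point, and barriers count from the reactant at its lowest located minimum. A Gibbs free energy of activation adds to the electronic barrier the changes in zero-point energy, thermal enthalpy and, times minus the temperature, entropy. The barrier goes from 21.7 kcal/mol in electronic energy to 17.8 kcal/mol in free energy: by -3.9 kcal/mol. By itself the entropy term is -2.0 kcal/mol: on one molecule's way to the saddle point, translation and nearly all rotation stay as they were. Four in five of 313 counted reactions of the class show a correction from -4.5 kcal/mol to -3.2 kcal/mol, median -4.0 kcal/mol; here it lies inside that range. For a further reaction of the class: its electronic barrier less 4.0 kcal/mol, margin 0.8 kcal/mol: enough in at least four of five counted reactions. For this reaction the median correction gives 17.7 kcal/mol, the computed barrier 17.8 kcal/mol: a gap of 0.1 kcal/mol, inside the margin.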